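A: First thought on seeing the structures: `c1c(OC[N:4]2CCN(C)CC2)ccc(-c2cc(on2)-c2ncccc2)c1.[CH2:8](C=C)[Br:2]>>C(Oc1ccc(-c2noc(-c3ncccc3)c2)cc1)[N+:4]1(CCN(CC1)C)[CH2:8]C=C.[Br-:2]`. The forecaster reasoned that N4 would attack C8 from the back and drive out bromide.

B: As drawn, the step is a halide displacement at carbon by a tertiary amine.

B: What do the partners look like as drawn?

A: The substrate, `n1c(-c2ccc(cc2)OC[N:4]2CCN(CC2)C)cc(o1)-c1ncccc1`, holds a six-membered ring with two nitrogens. One nitrogen carries a methyl group, and N4 carries a methylene joined to an oxygen. The allyl bromide is `[CH2:8]([Br:2])C=C`, with bromine on C8 next to the vinyl group. The products are `C=C[CH2:8][N+:4]1(CCN(C)CC1)COc1ccc(-c2cc(on2)-c2ncccc2)cc1`, with a formal positive charge on N4, and `[Br-:2]`. N4-C8 forms and C8-Br2 breaks.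

B: What should such a step cost?

A: The forecaster reasoned that separating charges should be costly with nothing around them.

B: And what would lower the barrier?

A: The forecaster thought the vinyl group would help through overlap with C8. The forecaster judged bromide to be a good leaving group.

B: What would work against that?

A: The forecaster reasoned that N4 would be a weaker nucleophile than an ordinary trialkylamine. It thought the neighbouring oxygen would withdraw density from N4. The forecaster weighed these effects against each other to reach one figure for the barrier.

B: Which lengths would go with that?

A: The forecaster pictured a strongly stretched C8-Br2 bond at the transition state. It expected N4-C8 to be clearly longer than a finished ammonium bond.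

B: Now the calculation. What stands behind its numbers?

A: OrbMol v2 (a neural network potential) supplied both energies and geometries. Counting starts at the complex of both partners, in gas-phase electronic energy, unless noted.

B: How high is the step?

A: The computation returns a 29.3 kcal/mol barrier. The blind guess of 18.0 kcal/mol for the barrier was 11.3 kcal/mol too low. A single starting conformer underlies the barrier.

B: Which quantities describe the transition state?

A: Charges and Wiberg bond orders stem from GFN2-xTB. The two changing bonds come out with an N4-C8 bond order of 0.38 at the saddle and a C8-Br2 bond order of 0.42.

B: And the charge on the two partners?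

A: The substrate has given up charge at the transition state, and the allyl bromide has taken up charge at the transition state.

B: Now the bond that breaks.

A: The optimised structures have C8-Br2 of length 1.96 Å at the start of the path and a C8-Br2 distance of 2.60 Å at the saddle. The forecast of 2.45 Å for C8-Br2 lay 0.15 Å too short.

B: And the bond that forms?

A: Here the computed geometries give an N4-C8 distance of 1.53 Å at the path's end and an N4-C8 distance of 1.94 Å at the transition state. The guess of 2.10 Å for N4-C8 ended up 0.16 Å too long. The potential was built to copy ωB97M-V in def2-TZVPD.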